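Nine groups on one carbon: when we swap them, what else changes along with the barrier?

Let us draw the common core on the board, using `Clc1ccccc1[C:2]#[N+:7][S-:4].CS[CH:3]=[CH2:5]>>CS[C@H:3]1[C:2](c2ccccc2Cl)=[N:7][S:4][CH2:5]1` as our working example. On the left stands `Clc1ccccc1[C:2]#[N+:7][S-:4]`. C2 is triply bonded to N7, N7 is bonded to S4, and the formal charges are plus on N7 and minus on S4. Its partner in all nine members is the alkene `CS[CH:3]=[CH2:5]`, where C3 carries the methylthio group and C5 is the methylene end.

Now we read off what has to happen. Two bonds form, C2-C3 and S4-C5. C3-C5 drops to a single bond. C2-N7 is drawn as a triple bond in the reactant and as a double bond in the product. The product `CS[C@@H:3]1[CH2:5][S:4][N:7]=[C:2]1c1ccccc1Cl` holds a five-membered ring. Going round it, we pass C2, N7, S4, C5 and C3, and then we are back where we began.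

What differs from member to member is the group on C2, directly on the atom that takes up the new bond to C3. We can sort the nine by what the drawings show. Four members carry a benzene ring with one halogen on it: 2-chlorophenyl, which we have already drawn, 2-fluorophenyl `Fc1ccccc1[C:2]#[N+:7][S-:4]`, 4-chlorophenyl `[S-:4][N+:7]#[C:2]c1ccc(Cl)cc1` and 3-fluorophenyl `Fc1cccc([C:2]#[N+:7][S-:4])c1`. The halogen and its place on that ring are what separate these four. Two members carry oxygen on the attached carbon: dimethoxymethyl `COC([C:2]#[N+:7][S-:4])OC`, with open methoxy groups, and the member `[S-:4][N+:7]#[C:2]C1OCCO1`, with its oxygens tied into a ring. Three members are built from carbon and hydrogen alone. In isobutyl `CC(C)C[C:2]#[N+:7][S-:4]` a methylene joins the branch to C2, in cyclobutyl `[S-][N+]#CC1CCC1` a ring carbon bearing one hydrogen does that job, and in tert-butyl `CC(C)(C)C#[N+][S-]` the attached carbon bears three methyl groups.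

How high is the barrier for each group? Energies are given in electronic energy at ωB97M-V/def2-TZVP//B3LYP-D3(BJ)/def2-SVP in the gas phase, unless something else is named, and a barrier is counted from the separated molecules. In rising order of the barrier in electronic energy above the separated molecules at ωB97M-V/def2-TZVP//B3LYP-D3(BJ)/def2-SVP in the gas phase: the dimethoxymethyl member, 7.9 kcal/mol, and the 1,3-dioxolan-2-yl member, 8.3 kcal/mol, about the same; the isobutyl member, 10.2 kcal/mol, and the cyclobutyl member, 10.3 kcal/mol, and the 2-chlorophenyl member, 10.5 kcal/mol, and the 4-chlorophenyl member, 10.7 kcal/mol, and the 3-fluorophenyl member, 10.8 kcal/mol, and the 2-fluorophenyl member, 10.9 kcal/mol, and the tert-butyl member, 10.9 kcal/mol, about the same. Across the whole board that makes a range of 3.0 kcal/mol between the lowest and the highest value of the barrier in electronic energy above the separated molecules at ωB97M-V/def2-TZVP//B3LYP-D3(BJ)/def2-SVP in the gas phase in the series.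

Now we step inside the transition state, and bond orders are Wiberg bond orders in the IAO basis, at B3LYP-D3(BJ)/def2-SVP. How far have C2-C3 and S4-C5 come there? The transition state is early in all nine members. For a close look, we take one group from each set on the board, beginning with a halogenated ring. On average the two forming bonds stand at 32% of their change in bond order at the transition state of the 2-chlorophenyl member, and S4-C5 and C2-C3 are about equally far along at the transition state of the 2-chlorophenyl member. We turn to the two groups with oxygen on the attached carbon. C2-C3 has made 31% of its change in bond order at the transition state of the dimethoxymethyl member, and S4-C5 has made 28% of its change in bond order. The ring version of that pair gets the same treatment: C2-C3 has made 31% of its change in bond order at the transition state of the 1,3-dioxolan-2-yl member, and S4-C5 has made 28% of its change in bond order. From the carbon and hydrogen set we pick the group with three methyl groups. On average the two forming bonds stand at 30% of their change in bond order at the transition state of the tert-butyl member, and at the transition state of the tert-butyl member, S4-C5 and C2-C3 are about equally far along.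

How evenly do the two forming bonds divide the change in each member? On the board we write a synchronicity of 0.97 at the transition state of the 2-chlorophenyl member, a synchronicity of 0.94 at the transition state of the dimethoxymethyl member and a synchronicity of 0.97 at the transition state of the 2-fluorophenyl member. Beside those stand a synchronicity of 0.95 at the transition state of the 1,3-dioxolan-2-yl member, a synchronicity of 0.99 at the transition state of the isobutyl member and a synchronicity of 1.00 at the transition state of the cyclobutyl member. We add a synchronicity of 0.97 at the transition state of the 4-chlorophenyl member, a synchronicity of 0.99 at the transition state of the tert-butyl member and a synchronicity of 0.97 at the transition state of the 3-fluorophenyl member.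

We leave the transition state and walk on to the product side. Each member ends in the same ring, with its own group still on C2 and C2 now double-bonded to N7. One quantity per member goes up on the board from here.

Now the reaction energies. Our new column receives a reaction energy of -49.4 kcal/mol in electronic energy between the separate, relaxed molecules of the two sides at ωB97M-V/def2-TZVP//B3LYP-D3(BJ)/def2-SVP in the gas phase for the 2-chlorophenyl member. Next to it goes a reaction energy of -54.1 kcal/mol in electronic energy between the separate, relaxed molecules of the two sides at ωB97M-V/def2-TZVP//B3LYP-D3(BJ)/def2-SVP in the gas phase for the dimethoxymethyl member. The following entry is a reaction energy of -51.3 kcal/mol in electronic energy between the separate, relaxed molecules of the two sides at ωB97M-V/def2-TZVP//B3LYP-D3(BJ)/def2-SVP in the gas phase for the 2-fluorophenyl member. Then comes a reaction energy of -53.7 kcal/mol in electronic energy between the separate, relaxed molecules of the two sides at ωB97M-V/def2-TZVP//B3LYP-D3(BJ)/def2-SVP in the gas phase for the 1,3-dioxolan-2-yl member. We write in a reaction energy of -48.9 kcal/mol in electronic energy between the separate, relaxed molecules of the two sides at ωB97M-V/def2-TZVP//B3LYP-D3(BJ)/def2-SVP in the gas phase for the isobutyl member. Alongside stands a reaction energy of -49.5 kcal/mol in electronic energy between the separate, relaxed molecules of the two sides at ωB97M-V/def2-TZVP//B3LYP-D3(BJ)/def2-SVP in the gas phase for the cyclobutyl member. The column continues with a reaction energy of -51.3 kcal/mol in electronic energy between the separate, relaxed molecules of the two sides at ωB97M-V/def2-TZVP//B3LYP-D3(BJ)/def2-SVP in the gas phase for the 4-chlorophenyl member. Our chalk moves on to a reaction energy of -48.3 kcal/mol in electronic energy between the separate, relaxed molecules of the two sides at ωB97M-V/def2-TZVP//B3LYP-D3(BJ)/def2-SVP in the gas phase for the tert-butyl member. And we note a reaction energy of -51.5 kcal/mol in electronic energy between the separate, relaxed molecules of the two sides at ωB97M-V/def2-TZVP//B3LYP-D3(BJ)/def2-SVP in the gas phase for the 3-fluorophenyl member.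

Does the reaction energy go along with the barrier here?

Among the nine members, in every pair that differs in both, the lower barrier in electronic energy above the separated molecules at ωB97M-V/def2-TZVP//B3LYP-D3(BJ)/def2-SVP in the gas phase goes with the lower reaction energy between the separate, relaxed molecules of the two sides.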